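`CC(=O)OC[C:1]([C-:4](C(F)(F)F)[N+:6](C)=[CH2:9])=[O:7]`

C9-O7 is the bond that has to be made, in this step as drawn: `CC(=O)OC[C:1]([C-:4](C(F)(F)F)[N+:6](C)=[CH2:9])=[O:7]>>CC(=O)OC[C:1]1=[C:4](C(F)(F)F)[N:6](C)[CH2:9][O:7]1`. As drawn, from left to right, this step is a ring closure of an acyl azomethine ylide to a 4-oxazoline.

Nothing has to be broken outright: every pair of atoms joined on the left stays joined on the right. Other bonds change their drawn order all the same. N6-C9 drops to a single bond, C1-O7 drops to a single bond, and C4-C1 rises to a double bond. A sceptic checks such a list against the atoms themselves.

Read the left side with care. C4 bears the formal minus charge, and it carries the trifluoromethyl group, N6 and C1. N6 bears the formal plus charge, and it carries a methyl group and the methylene carbon C9. C1 holds the carbonyl oxygen O7 and a methylene arm that ends in the ester group. In the reactant, C9 reaches O7 only through N6, C4 and C1.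

On the right side the product holds a five-membered ring. Walk round it by label: O7, C1, C4, N6, C9, and back to O7. The product carries neither formal charge.

Two conventions come in here. By bond order is meant the Wiberg bond order in the IAO basis, by charge the IAO charge. Unless something else is named, barriers are counted from the minimum at the reactant end of the path and given in electronic energy, in the gas phase, at B3LYP-D3(BJ)/def2-SVP.

Now the gap that has to close. Take C9 and O7: how far apart do they stand, and at what energy? The point at 3% of the stretch of the path in which the bonds change has an electronic energy at B3LYP-D3(BJ)/def2-SVP in the gas phase of 1.9 kcal/mol above the minimum at the reactant end of the path, with 2.42 Å for C9-O7 (bond order 0.15).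

The climb has a top somewhere. Where does the transition state lie? The transition state lies at 46% of the stretch of the path in which the bonds change. How high does it stand? In the calculation, the climb comes out as a 3.6 kcal/mol barrier at B3LYP-D3(BJ)/def2-SVP in the gas phase, in electronic energy, above the minimum at the reactant end of the path. Beside it, the calculation places a 1.6 kcal/mol barrier at ωB97M-V/def2-TZVP//B3LYP-D3(BJ)/def2-SVP in the gas phase, in electronic energy, above the minimum at the reactant end of the path. The path runs in two stages through a single transition state, with no minimum between them.

A place on the stretch is one measure, and a sceptic asks for the other. How far has the bond change come at that transition state? Judged by how far the bond change has come at the transition state, 31% (under 40% early, over 60% late), the transition state is early; the per cent of the stretch says where it lies on the way, which is another measure.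

And the new bond itself: at what place on the stretch does C9-O7 reach its midway mark? C9-O7 is half changed at 62% of the stretch of the path in which the bonds change.

Stay with C9 and O7: what distance and bond order do they show beyond that mark? The point at 74% of the stretch of the path in which the bonds change has an electronic energy at B3LYP-D3(BJ)/def2-SVP in the gas phase of 0.4 kcal/mol above the minimum at the reactant end of the path, with 1.77 Å for C9-O7 (bond order 0.62). At 74% of that stretch the path is not yet at its end: the energy there lies 9.0 kcal/mol above the minimum at the product end of the path. The computed balance of the step is a -8.6 kcal/mol reaction energy at B3LYP-D3(BJ)/def2-SVP in the gas phase, in electronic energy, between the minima at the two ends of the path. On the same geometries the more reliable ωB97M-V/def2-TZVP gives this step a reaction energy of -15.6 kcal/mol.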